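Two bonds have to be made in `Clc1ccc(/[CH:9]=[S+:6]/[O-:8])cc1.c1csc([C:1]#[CH:4])c1>>Clc1ccc([C@@H:9]2[S:6][O:8][C:1](c3cccs3)=[CH:4]2)cc1`: C9-C4 and O8-C1. Two more change their order as drawn: C9-S6 drops to a single bond, and C4-C1 drops to a double bond. No pair of atoms joined on the left comes apart on the right, so nothing has to be broken outright.

Start with the left partner. C9 carries a hydrogen and a chlorophenyl ring, with the chlorine para to C9, and it is doubly bonded to S6. S6 holds a formal positive charge, and O8, bound to S6 alone, holds a formal negative one. The atoms C9, S6 and O8 make a chain of three, and its two ends, C9 and O8, are the atoms that take up new neighbours. In the right partner, C4 and C1 are the two carbons of the alkyne. C4 is the terminal one, with its hydrogen; C1 carries the thienyl ring, joined through the ring carbon next to sulfur.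

Now count neighbours across the arrow. C9 has three on the left and four on the right, the new one being C4. O8 goes from one neighbour to two, the new one being C1. C1 and C4 each go from two neighbours to three. S6 keeps the same two, C9 and O8, and on the right neither S6 nor O8 carries a formal charge. The atoms C9, S6, O8, C1 and C4 close a five-membered ring, with the thienyl ring on C1, a hydrogen on C4 and the chlorophenyl ring on C9.

The step drawn here, read from left to right, is a 1,3-dipolar cycloaddition of a sulfine (a thiocarbonyl oxide) to an alkyne.

What is there to see on the climb? The things to watch are the two pairs, C9 with C4 and O8 with C1: their distances and their bond orders. These numbers need a common footing. The level is B3LYP-D3(BJ)/def2-SVP in the gas phase and the energies are given in electronic energy, unless something else is named; a barrier is counted from the complex of the two partners. The bond orders are of Wiberg's kind, in the IAO basis and the charges are IAO charges. A view of the two pairs partway up the climb comes next. 25% into the stretch of the path in which the bonds change, the electronic energy at B3LYP-D3(BJ)/def2-SVP in the gas phase stands at 13.5 kcal/mol above the complex of the two partners; C9-C4 is 2.19 Å long (bond order 0.28), O8-C1 is 2.48 Å long (0.14).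

Where on the path does the transition state lie, and how high does it stand? The transition state comes at 33% of the stretch of the path in which the bonds change. Judged by how far the bond changes have come, the transition state is early. The climb to it comes out as a barrier in electronic energy above the complex of the two partners at B3LYP-D3(BJ)/def2-SVP in the gas phase that comes to 14.3 kcal/mol. Beside it stands a barrier in electronic energy above the complex of the two partners at ωB97M-V/def2-TZVP//B3LYP-D3(BJ)/def2-SVP in the gas phase that comes to 21.4 kcal/mol.

Do the two new bonds change together, or one after the other? As for the sequence, along the path O8-C1 lags behind C9-C4. The calculation places a mark on the path for each of the two: C9-C4 is half changed at 37% of the stretch of the path in which the bonds change, and O8-C1 is half changed at 64% of that stretch.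

What do the same two pairs of atoms look like on the other side of the transition state? The place to look is a point in the stretch where both distances can be read once again beside the energy. 75% into the stretch of the path in which the bonds change, the electronic energy at B3LYP-D3(BJ)/def2-SVP in the gas phase stands at 11.9 kcal/mol below the complex of the two partners; C9-C4 is 1.57 Å long (bond order 0.95), O8-C1 is 1.88 Å long (0.69). At 75% of that stretch the path is not yet at its end: the energy there lies 43.5 kcal/mol above the minimum at the product end of the path. The step as a whole has a reaction energy in electronic energy between the minima at the two ends of the path at B3LYP-D3(BJ)/def2-SVP in the gas phase that comes to -55.4 kcal/mol. A basis as small as def2-SVP describes oxidised sulfur poorly. On the same geometries the more reliable ωB97M-V/def2-TZVP gives this step a reaction energy of -49.4 kcal/mol.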